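In `C/[CH:7]=[S+:2]/[O-:9]`, C7 carries a methyl group and one hydrogen and is double-bonded to S2. S2 carries O9, with the formal plus charge on S2 and the formal minus charge on O9. In `[CH2:3]=[CH:1]C(=O)C(C)C`, the alkene carbon C1 carries a carbonyl group, which in turn carries an isopropyl group, and C3 is a methylene end. The reaction as drawn is `C/[CH:7]=[S+:2]/[O-:9].CC(C)C(=O)[CH:1]=[CH2:3]>>CC(C)C(=O)[C@H:1]1[O:9][S:2][C@H:7](C)[CH2:3]1`.

Which bonds have to change? C7-C3 and O9-C1 are new bonds, so two bonds form and a ring closes through C1, O9, S2, C7 and C3. C7-S2 drops to a single bond, and C3-C1 drops to a single bond. The step drawn here, read from left to right, is a 1,3-dipolar cycloaddition of a sulfine (a thiocarbonyl oxide) to an alkene.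

Where was the geometry found? The saddle point and the minima on both sides were optimised at B3LYP-D3(BJ)/def2-SVP, and at the saddle point the reacting atoms form a ring of five atoms, in an exo shape, with the carbonyl group s-cis to the reacting C3-C1 double bond. Each other level named below is a single point on those geometries. How high is the barrier at each level? And how far does the number differ from one level to the next?

Energies are given in electronic energy at B3LYP-D3(BJ)/def2-SVP in the gas phase, unless something else is named, and a barrier is counted from the separated molecules. At the level of the geometry, the step has a 2.1 kcal/mol barrier in electronic energy above the separated molecules at B3LYP-D3(BJ)/def2-SVP in the gas phase. Next comes a change of functional alone, with the basis set kept. Here the step has a 10.3 kcal/mol barrier in electronic energy above the separated molecules at B3LYP/def2-SVP//B3LYP-D3(BJ)/def2-SVP in the gas phase. Two levels with other basis sets remain, both with the functional of the geometry's own level. The first of these gives a 2.7 kcal/mol barrier in electronic energy above the separated molecules at B3LYP-D3(BJ)/6-31G(d)//B3LYP-D3(BJ)/def2-SVP in the gas phase. The second gives a 10.6 kcal/mol barrier in electronic energy above the separated molecules at B3LYP-D3(BJ)/def2-TZVP//B3LYP-D3(BJ)/def2-SVP in the gas phase.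

What do the same four levels give for the step as a whole? The level of the geometry has a -45.5 kcal/mol reaction energy in electronic energy between the separate, relaxed molecules of the two sides at B3LYP-D3(BJ)/def2-SVP in the gas phase. Next stands a -37.4 kcal/mol reaction energy in electronic energy between the separate, relaxed molecules of the two sides at B3LYP/def2-SVP//B3LYP-D3(BJ)/def2-SVP in the gas phase. Then comes a -43.8 kcal/mol reaction energy in electronic energy between the separate, relaxed molecules of the two sides at B3LYP-D3(BJ)/6-31G(d)//B3LYP-D3(BJ)/def2-SVP in the gas phase. The last of the four is a -27.2 kcal/mol reaction energy in electronic energy between the separate, relaxed molecules of the two sides at B3LYP-D3(BJ)/def2-TZVP//B3LYP-D3(BJ)/def2-SVP in the gas phase.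

How far, then, does each level stand from the geometry's own on the barrier? For the change of functional, set against B3LYP-D3(BJ)/def2-SVP, B3LYP/def2-SVP//B3LYP-D3(BJ)/def2-SVP raises the barrier, counted from the separated molecules, by 8.3 kcal/mol, both in electronic energy in the gas phase. With the first of the other basis sets, set against B3LYP-D3(BJ)/def2-SVP, B3LYP-D3(BJ)/6-31G(d)//B3LYP-D3(BJ)/def2-SVP moves the barrier, counted from the separated molecules, by 0.6 kcal/mol, which counts as about the same, both in electronic energy in the gas phase. And with the second, set against B3LYP-D3(BJ)/def2-SVP, B3LYP-D3(BJ)/def2-TZVP//B3LYP-D3(BJ)/def2-SVP raises the barrier, counted from the separated molecules, by 8.5 kcal/mol, both in electronic energy in the gas phase.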